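Bonds to make and break in `CCO[C:9](=[CH2:3])[CH2:4][S@@:7](C)=[O:5]>>CCO[C:9]([CH2:3][O:5][S:7]C)=[CH2:4]`: C3-O5 has to form, C4-S7 has to break. As drawn, from left to right, this step is a [2,3]-sigmatropic rearrangement of an allylic sulfoxide or selenoxide (the Mislow-Evans type).

Reactant first, label by label. It is a neutral open chain with one carbon-carbon double bond, between C9 and C3. C3 is the terminal methylene of that double bond and carries two hydrogens. C9 is the inner alkene carbon: it bears an ethoxy group through the ether oxygen, and its remaining bond goes to C4. C4 is a methylene between C9 and the sulfur. S7 bears three groups: C4, a methyl group, and O5, which is drawn doubly bonded to it. The drawing marks S7 as a stereocentre. Easy slip for later: O5 starts out on sulfur, and the carbon that takes it is C3, the far end of the alkene, and C4 is the carbon that loses the sulfur.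

Rest of the bookkeeping: C9-C4 rises to a double bond, C3-C9 drops to a single bond, and S7-O5 drops to a single bond. At the saddle point the reacting atoms C3, C9, C4, S7 and O5 form a ring of five atoms. The bonds of the ethyl and methyl groups are absent from the list of changes.

New in the product, `[CH2:4]=[C:9]([CH2:3][O:5][S:7]C)OCC`: C3 is a methylene bearing O5, O5 bridges C3 and S7 through two single bonds, S7 holds just O5 and its methyl group, and C4 is the terminal methylene of the double bond. The ethoxy group stays on C9.

Counted from the reactant at its lowest located minimum: electronic energies, gas phase, geometries from B3LYP-D3(BJ)/def2-SVP throughout. Between M06-2X/def2-TZVP and ωB97M-V/def2-TZVP this step's barrier moves by +0.9 kcal/mol: from 31.9 kcal/mol to 32.8 kcal/mol. The 114 steps of its class computed alike show +0.5 kcal/mol in the median for that change, eight of ten between -0.2 kcal/mol and +1.0 kcal/mol: this step lies inside that span. Between M06-2X/def2-TZVP and ωB97M-V/def2-TZVP the class's median move is small, +0.5 kcal/mol: on a next step of this class computed alike it is the allowance that counts: 0.7 kcal/mol around the barrier at M06-2X/def2-TZVP with the median added, as in eight of ten or more of these steps. For this step too the sum came within the allowance: 32.4 kcal/mol, 0.4 kcal/mol from its barrier at ωB97M-V/def2-TZVP; taken as it is, the barrier at M06-2X/def2-TZVP misses that at ωB97M-V/def2-TZVP by 0.9 kcal/mol; this step is one of the 114 steps counted.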